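Every atom that reacts here carries its substituent in plain view in the drawing: `C/[N:5]=[CH:7]/C.N/[CH:6]=[CH:3]\O>>C[N:5]1[C@@H:6](N)[C@@H:3](O)[C@H:7]1C`. In this step a carbon-carbon bond forms, a carbon-nitrogen bond forms, a carbon-carbon double bond becomes a single bond and a carbon-nitrogen double bond becomes a single bond; the steps of its class, steps that start from two molecules, taken from a public data set and computed anew, all share this pattern of bonds between the same elements. In the steps of one class the same bonds change and the same ones share an atom; the members have at most 10 non-hydrogen atoms.

The first molecule, `C/[CH:7]=[N:5]/C`, is an imine: N5 bears a methyl group, C7 bears a methyl group and one hydrogen, and the two methyl groups are drawn trans across the double bond C7-N5. The second molecule, `N/[CH:6]=[CH:3]\O`, is an alkene with a heteroatom at each end: C6 bears an amino group and one hydrogen, C3 bears a hydroxyl group and one hydrogen, and the amino and hydroxyl groups are drawn cis across the double bond C3-C6. Neither molecule has a ring or a formal charge.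

Each end of one double bond pairs with one end of the other: the imine carbon C7 meets C3, the carbon with the hydroxyl group, and the imine nitrogen N5 meets C6, the carbon with the amino group. C7-C3 forms and N5-C6 forms in the same step. C3-C6 drops to a single bond, and C7-N5 drops to a single bond. At the saddle point the reacting atoms N5, C6, C3 and C7 form a ring.

New in the product, `C[C@@H:7]1[C@H:3](O)[C@H:6](N)[N:5]1C`, is a saturated ring of one nitrogen and three carbons, an azetidine. The ring nitrogen N5 now has three carbon neighbours. C6, C3 and C7 are stereocentres, each with two ring bonds, one hydrogen and, respectively, the amino, hydroxyl and methyl group. C6 has two nitrogen neighbours, N5 and the nitrogen of its amino group.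

One level throughout, B3LYP-D3(BJ)/def2-SVP, geometries and harmonic frequencies included; 298.15 K, ideal gases at 1 atm each; in this class two molecules meet at the saddle point; each barrier is taken from the separated molecules. Three terms lead from the electronic barrier to the free energy of activation: zero-point energy, thermal enthalpy, and minus the temperature times the entropy, each as a change. +12.5 kcal/mol: that is the correction of this step, whose barrier is 52.9 kcal/mol in electronic energy and 65.4 kcal/mol in free energy. The entropy term alone comes to +13.3 kcal/mol: at the saddle point two molecules move as one unit, and free motion has turned into vibration. +13.4 kcal/mol is the median correction over 82 of the class's steps, and +12.1 kcal/mol to +14.4 kcal/mol holds four in five of them; the step told here lies inside that range. Adding 13.4 kcal/mol to the electronic barrier of each of these steps gave the one in free energy to within 1.3 kcal/mol in at least four cases in five: the margin to keep. The rule's answer for this step is 66.3 kcal/mol, the calculated barrier 65.4 kcal/mol; they part by 0.9 kcal/mol: inside the margin.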